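The step `CC(=O)[N-:8][N+:9](C)=[CH2:7].CO[CH:3]=[CH2:5]>>CO[C@H:3]1[N:8](C(C)=O)[N:9](C)[CH2:7][CH2:5]1` has two bonds to make: C7-C5 forms and N8-C3 forms. No atom leaves either reactant, and two existing bonds change instead: C7-N9 drops to a single bond, and C5-C3 drops to a single bond. Start with the reactant `CC(=O)[N-:8][N+:9](C)=[CH2:7]`, a chain of three reacting atoms. C7 is a methylene end, doubly bonded to N9. N9 carries a methyl group and a formal positive charge. N8 is singly bonded to N9, carries an acetyl group and bears a formal negative charge, so the two formal charges cancel within this one reactant. The other reactant, `CO[CH:3]=[CH2:5]`, is drawn without charges and contributes two reacting atoms, the doubly bonded pair C3 and C5. C5 is a methylene end, and C3 bears a methoxy group and one hydrogen. The labels fix how the two reactants are joined: the methylene end C7 meets the methylene end C5, and N8 meets the methoxy-bearing C3. In the product `CO[C@H:3]1[N:8](C(C)=O)[N:9](C)[CH2:7][CH2:5]1` the five atoms C3, N8, N9, C7 and C5 stand in one ring, in that order, with C5 bonded back to C3. N8 and N9 are both neutral as drawn and are joined by a single bond. The acetyl group and the methoxy group keep all their own bonds. C3 is now a stereocentre, with a hydrogen, the methoxy oxygen, N8 and C5 around it. One transition state connects the complex of the two partners with this product, and its shape is endo. How high does that transition state stand?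

No structure was relaxed in a solvent: each number there rests on single points at the gas-phase geometries and is set against the gas phase; energies are electronic, at B3LYP-D3(BJ)/def2-SVP, the barrier counted from the complex of the two partners; 0.5 kcal/mol or less counts as about the same. The calculation assigns the endo transition state a barrier of 7.1 kcal/mol in the gas phase. Acetonitrile raises the barrier by 0.3 kcal/mol in the conductor-like model and raises it by 0.4 kcal/mol in SMD: both count as about the same as in the gas phase. In the product, N9 is bonded to N8, to C7 and to its methyl carbon. Toluene raises the barrier by 0.3 kcal/mol in the conductor-like model and raises it by 0.2 kcal/mol in SMD: both count as about the same as in the gas phase. Between the two solvents in the conductor-like model the barrier differs by 0.0 kcal/mol, which counts as about the same. Charges are IAO charges. The labelled atoms are, as drawn, the carbons C3, C5 and C7 and the nitrogens N8 and N9: at them C7-C5 forms, N8-C3 forms, C7-N9 drops to a single bond and C5-C3 drops to a single bond. At the transition state the labelled atoms bear 0.14 e less charge, signs aside, than at the reactant end of the path. Take 100 steps computed alike whose labelled atoms bear over 0.10 e less charge, signs aside, at the transition state: acetonitrile in the conductor-like model lowers the barrier in 31 of them, leaves it about the same in 36 and raises it in 33; this step is among the 36 with about the same barrier; in SMD acetonitrile leaves this step's barrier about the same.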